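`CC(C)/[CH:8]=[S+:2]/[O-:3].c1cncc([C:9]#[CH:1])c1>>CC(C)[C@H:8]1[S:2][O:3][C:9](c2cccnc2)=[CH:1]1`

`CC(C)/[CH:8]=[S+:2]/[O-:3].CC(C)(C)[C:9]#[CH:1]>>CC(C)[C@H:8]1[S:2][O:3][C:9](C(C)(C)C)=[CH:1]1`

Taken from left to right as drawn, the one reaction is a 1,3-dipolar cycloaddition of a sulfine (a thiocarbonyl oxide) to an alkyne and so is the other.

The 3-pyridyl member and the tert-butyl member differ in one group, the substituent on C9: a 3-pyridyl group in the one, a tert-butyl group in the other. On the left-hand side of each reaction stand two separate molecules: the same sulfine, with C8 doubly bonded to S2 and S2 bearing O3, and a terminal alkyne, whose triple bond joins C1 to C9. On the right-hand side stands one molecule with a ring of five atoms: C8, S2, O3, C9 and C1. Two bonds are new there, C8-C1 and O3-C9, the same two in both members. No bond between the labelled atoms is gone outright. C8-S2 drops to a single bond, C1-C9 is a double bond on the right-hand side, and the formal charges on S2 and O3 are gone. The changed group sits directly on C9, an atom whose bonds change: on the left-hand side on an alkyne carbon, on the right-hand side on a ring carbon that carries the new bond to O3. The 3-pyridyl group is bound through a ring carbon, its nitrogen two bonds from that carbon; the tert-butyl group is bound through its central carbon.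

One definition serves both members: right-hand side less left-hand side, taken between the separate, relaxed molecules of the two sides; reactants and products keep their gas-phase structures, and the solvent model is applied to these in a single-point calculation; lower means further towards the negative; at 1.0 kcal/mol or less apart, two reaction energies are too close to call; the reaction energies compared are electronic ones, from the single level B3LYP-D3(BJ)/def2-SVP.

In the gas phase, -67.3 kcal/mol is computed as the reaction energy of the 3-pyridyl member, -68.4 kcal/mol as that of the tert-butyl member; the tert-butyl member's reaction energy is the lower of the two, by 1.1 kcal/mol.

The reaction energies in a conductor-like polarizable continuum model of toluene are -64.5 kcal/mol (the 3-pyridyl member) and -65.4 kcal/mol (the tert-butyl member); the two differ by 0.9 kcal/mol: too close to call.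

Subtracting the 3-pyridyl member's reaction energy from the tert-butyl member's gives the energy of a formal exchange: the tert-butyl member's reaction forwards, the 3-pyridyl member's backwards.

Between the gas phase and the conductor-like model of toluene the shifts in reaction energy are +2.8 kcal/mol for the 3-pyridyl member, +3.0 kcal/mol for the tert-butyl member: the difference goes from -1.1 kcal/mol to -0.9 kcal/mol, a change of 0.2 kcal/mol.

In this class, where 566 pairs of 461 reactions are counted, 0.3 kcal/mol is the median size of a difference's change, 2.5 kcal/mol that of a reaction energy's shift; in eight pairs out of ten the change is 0.5 kcal/mol or less; for the 435 pairs that can be ranked in the gas phase, the ranking in the conductor-like model of toluene is the same in 422, reversed in none and too close to call in 13; that count includes this pair.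

If the pair is a new one of this class, take the difference as it stands in the gas phase and use that value in the conductor-like model of toluene: eight pairs out of ten stay within 0.5 kcal/mol; the ranking is kept in 422 of 435 ranked pairs; one reaction energy alone shifts by 2.5 kcal/mol in the median, at least double the 0.3 kcal/mol of a difference; agreement between the two settings is counted; the accuracy of the continuum model is a separate matter.

In this pair the difference changes by 0.2 kcal/mol, within the rule's 0.5 kcal/mol; in the gas phase the lower reaction energy belongs to the tert-butyl member; in the conductor-like model of toluene the call is too close.

How often such an estimate holds was counted on some computed cases of the class; for further cases it may hold less often.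

The def2-SVP basis is too small for the bonds of oxidised sulfur. On the same geometries the more reliable ωB97M-V/def2-TZVP gives gas-phase reaction energies of -54.3 kcal/mol for the 3-pyridyl member and -55.2 kcal/mol for the tert-butyl member.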